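A careful reader begins by asking what is common ground, and here that is easy to establish. Both paths start from the same pair of molecules, `[CH:4]#[N+:2][CH2-:7]` and `COc1ccccc1[C:8]#[C:1]C`. The first is a chain of three atoms, C4, N2 and C7, with a positive formal charge on N2 and a negative one on C7; C4 carries one hydrogen and C7 carries two. The second is an alkyne with a methyl group on C1 and, on C8, a benzene ring that has a methoxy group next to the point of attachment. On both paths the two ends of the chain, C4 and C7, must each bond to an alkyne carbon. The triple bond C1-C8 of the alkyne is drawn as a double bond in both products, and so is the triple bond C4-N2 of the chain. Counting the atoms of the new ring in either product gives five: one nitrogen and four carbons.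

What, then, separates the paths? Only the pairing of the ends. Path 1 is drawn as `[CH:4]#[N+:2][CH2-:7].COc1ccccc1[C:8]#[C:1]C>>COc1ccccc1[C:8]1=[C:1](C)[CH:4]=[N:2][CH2:7]1`. Here C4-C1 and C7-C8 form, which leaves C4 between C1 and N2, and C7 between N2 and C8. Path 2 is drawn as `[CH:4]#[N+:2][CH2-:7].COc1ccccc1[C:8]#[C:1]C>>COc1ccccc1[C:8]1=[C:1](C)[CH2:7][N:2]=[CH:4]1`. Here C4-C8 and C7-C1 form, which leaves C4 between C8 and N2, and C7 between N2 and C1.

The drawings settle nothing beyond this, and three things have to be known. How far apart are the reacting atoms at each transition state? How high is each barrier? And what, if anything, distinguishes the two transition states once the heights are in hand?

Two conventions come in here, the one for the electronic description of the structures and the one for energies. For the structures, by bond order is meant the Wiberg bond order in the IAO basis, by charge the IAO charge, at B3LYP-D3(BJ)/def2-SVP. Distances come next. On path 1, the optimised structure has 2.35 Å for C4-C1 and 2.51 Å for C7-C8 at the transition state of path 1. The same check on path 2 brings 2.47 Å for C4-C8 and 2.43 Å for C7-C1 at the transition state of path 2.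

Distances alone give no energy. For the energies, the level is ωB97M-V/def2-TZVP//B3LYP-D3(BJ)/def2-SVP in the gas phase and the energies are given in electronic energy, unless something else is named; a barrier is counted from the separated molecules. How high, then, is each barrier? In the calculation, from path 2 to path 1 the barrier in electronic energy above the separated molecules at ωB97M-V/def2-TZVP//B3LYP-D3(BJ)/def2-SVP in the gas phase goes down by 1.4 kcal/mol, from 11.6 kcal/mol to 10.2 kcal/mol. With both values in view, path 1 is favoured over path 2, of the paths computed.

That gap invites a further question: what differs between the two transition states? Do they stand at different points on the way from reactants to products? On that count, the transition state is early in both paths. Does the unequal pair of lengths on path 1 mean that one new bond has come further than the other? The calculation answers that C4-C1 and C7-C8 are about equally far along at the transition state of path 1. On path 2, C4-C8 at the transition state of path 2, 2.47 Å, is longer than C7-C1, 2.43 Å.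

The methylene carbon C7 deserves a look of its own, as it carries the negative formal charge in the drawing. How does its charge compare across the two saddle points? Here, the charge on C7 at the transition state of path 2, -0.24 e, is more negative than that at the transition state of path 1, -0.21 e.

What of the two products, which differ in where the methyl and aryl groups stand relative to the nitrogen? The reaction energy in electronic energy between the separate, relaxed molecules of the two sides at ωB97M-V/def2-TZVP//B3LYP-D3(BJ)/def2-SVP in the gas phase on path 2, -94.0 kcal/mol, and that on path 1, -93.5 kcal/mol, are about the same.

One last question concerns the method used to optimise the structures: what barriers does it give on its own? The barrier in electronic energy above the separated molecules at B3LYP-D3(BJ)/def2-SVP in the gas phase on path 1, 7.4 kcal/mol, is lower than that on path 2, 9.2 kcal/mol.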